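Notes to self, starting from the drawings. In `CC(=O)[N-:2][N+:3](C)=[CH2:4]` N2 carries the negative formal charge and the acetyl group, and its neighbour N3 carries the positive formal charge and a methyl group. N3 is double-bonded to C4, a methylene end with nothing else on it. In `COC[CH:6]=[CH2:9]` the double bond joins C6 and C9. C9 is a bare methylene end; C6 carries the methoxymethyl group, with the ether oxygen one carbon away from it.

As drawn, from left to right, this step is a 1,3-dipolar cycloaddition of an azomethine imine to an alkene.

The product is `COC[C@H:6]1[N:2](C(C)=O)[N:3](C)[CH2:4][CH2:9]1`. As drawn it holds a five-membered ring, with two neighbouring nitrogens and no formal charges. Walking round that ring: N2, N3, C4, C9, C6, and back to N2. N2 keeps the acetyl group, N3 keeps the methyl group, and C6 keeps the methoxymethyl group and is now a stereocentre. Two bonds form: C4-C9 and N2-C6. So N2 ends up on the carbon with the side chain, and C4 on the bare methylene end. C4-N3 drops to a single bond, and C9-C6 drops to a single bond. The calculation takes the exo transition state.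

Open questions. How high is the climb? Where on the path does the transition state lie? Do C4-C9 and N2-C6 change together or one after the other?

Before any numbers, two conventions. Barriers are counted from the complex of the two partners; unless something else is named they are given in electronic energy, in the gas phase, at B3LYP-D3(BJ)/def2-SVP. The bond orders are of Wiberg's kind, in the IAO basis.

Now along the path, with an eye on the two distances between the atoms that end up bonded, C4 to C9 and N2 to C6. 2% into the stretch of the path in which the bonds change, the electronic energy at B3LYP-D3(BJ)/def2-SVP in the gas phase stands at 4.2 kcal/mol above the complex of the two partners; C4-C9 is 2.86 Å long (bond order 0.05), N2-C6 is 2.70 Å long (0.05).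

Next, the top of the climb. The calculation finds that the step has a barrier of 9.4 kcal/mol in electronic energy above the complex of the two partners at B3LYP-D3(BJ)/def2-SVP in the gas phase. Beside it stands a barrier of 13.7 kcal/mol in electronic energy above the complex of the two partners at ωB97M-V/def2-TZVP//B3LYP-D3(BJ)/def2-SVP in the gas phase.

Where does that saddle point sit? The transition state comes at 43% of the stretch of the path in which the bonds change. What stage have the bonds reached there? Judged by how far the bond changes have come, the transition state is early. And what do the two distances look like at that saddle point? 43% into the stretch of the path in which the bonds change, the electronic energy at B3LYP-D3(BJ)/def2-SVP in the gas phase stands at 9.4 kcal/mol above the complex of the two partners; C4-C9 is 2.19 Å long (bond order 0.36), N2-C6 is 2.36 Å long (0.24).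

How many stages does the whole path have? The path runs in one stage.

That leaves the third question, the one on C4-C9 against N2-C6. C4-C9 is half changed at 50% of the stretch of the path in which the bonds change, and N2-C6 is half changed at 63% of that stretch.

Now the same two distances at the close of the stretch. 100% into the stretch of the path in which the bonds change, the electronic energy at B3LYP-D3(BJ)/def2-SVP in the gas phase stands at 25.5 kcal/mol below the complex of the two partners; C4-C9 is 1.55 Å long (bond order 0.98), N2-C6 is 1.64 Å long (0.88).

The point at 100% of that stretch is not the path's end: its energy stands 13.6 kcal/mol above the minimum at the product end of the path. The whole step comes out with a -39.1 kcal/mol reaction energy in electronic energy between the minima at the two ends of the path at B3LYP-D3(BJ)/def2-SVP in the gas phase.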